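The dimethoxymethyl member: `COC(OC)[C:4](=[C:7]=[O:6])[C:9](C)=[O:8].C[C:2]#[CH:1]>>COC(OC)[c:4]1[c:7](=[O:6])[c:2](C)[cH:1][o:8][c:9]1C`

The 2-pyridyl member: `C[C:9](=[O:8])[C:4](c1ccccn1)=[C:7]=[O:6].C[C:2]#[CH:1]>>C[c:9]1[o:8][cH:1][c:2](C)[c:7](=[O:6])[c:4]1-c1ccccn1`

The pair shown is made of two reactions of a single class: from left to right as drawn, a [4+2] cycloaddition of an alpha-oxoketene with an alkyne to a 4H-pyran-4-one each time.

The single change between the two drawings is the group on C4: a dimethoxymethyl group in the dimethoxymethyl member, a 2-pyridyl group in the 2-pyridyl member. On the left-hand side of each reaction stand two molecules. One is the alpha-oxoketene, in which C4 is double-bonded to C7, C7 is double-bonded to O6, and C4 is singly bonded to the acetyl carbon C9, which carries O8 as its carbonyl oxygen. The other is the alkyne, with a triple bond between C1 and C2, a hydrogen on C1 and a methyl group on C2. On the right-hand side stands one molecule, a six-membered ring of O8, C1, C2, C7, C4 and C9, with O6 outside the ring on C7. In both members, two bonds form: O8-C1 and C7-C2. No bond breaks. C4-C7 drops to a single bond, O8-C9 drops to a single bond, C1-C2 drops to a double bond, and C9-C4 rises to a double bond. The changed group is bonded to C4 on both sides, the dimethoxymethyl group through the carbon that holds its two methoxy oxygens, the 2-pyridyl group through the ring carbon beside the ring nitrogen. It therefore sits on an atom whose bonds change, next to C7 and C9.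

Either member's reaction energy is a difference between the separate, relaxed molecules of the two sides: right-hand side less left-hand side; what is compared throughout is the reaction energy at B3LYP-D3(BJ)/def2-SVP in the gas phase; which member has the lower, that is the more negative, reaction energy is said only for differences above 1.0 kcal/mol; neither kind of energy has structures of its own: structures and harmonic frequencies are those of B3LYP-D3(BJ)/def2-SVP; each free energy is that of ideal gases at 1 atm and 298.15 K; both reactions join two molecules into one; the entropy lost with the free motion of two molecules enters only the free energy, with a plus sign. The dimethoxymethyl member has a reaction energy of -64.0 kcal/mol in electronic energy, the 2-pyridyl member one of -60.9 kcal/mol, so that the dimethoxymethyl member lies 3.1 kcal/mol lower. In free energy the dimethoxymethyl member shows a reaction energy of -45.1 kcal/mol, the 2-pyridyl member one of -42.0 kcal/mol, so that the dimethoxymethyl member lies 3.1 kcal/mol lower. Run the 2-pyridyl member's reaction forwards and the dimethoxymethyl member's backwards, on paper: the energy of that exchange is the 2-pyridyl member's reaction energy less the dimethoxymethyl member's. The step from electronic energy to free energy changes the reaction energy of the dimethoxymethyl member by +18.9 kcal/mol and that of the 2-pyridyl member by +18.9 kcal/mol; the difference is +3.1 kcal/mol both times: unchanged to the tenth. In this class, where 333 pairs of 229 reactions are counted, by size, reaction energies shift by 18.8 kcal/mol in the median and differences change by 0.5 kcal/mol; eight in ten differences change by no more than 1.1 kcal/mol; ranking is possible in electronic energy for 217 pairs: in free energy the ranking comes out the same in 201, opposite in none, too close to call in 16; that count includes this pair. Looking ahead to the next pair of this class, the difference in electronic energy serves as the estimate in free energy, to within 1.1 kcal/mol eight times out of ten; of the 217 ranked pairs the ranking survives in 201; the 0.5 kcal/mol of a difference compares with 18.8 kcal/mol for a reaction energy on its own: at least double; what is measured is the change of the kind of energy, not the error of the harmonic treatment. The rule holds exactly here: the difference is the same to the tenth at both settings; the dimethoxymethyl member stays the lower member, in electronic energy and in free energy.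

How often such an estimate holds was counted on some computed cases of the class; for further cases it may hold less often.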